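What the forecaster had in hand for this case can be stated exactly: the structures of the two molecules and of the product, the bonds that change, the level, the medium and the question asked. It had no number from the calculation, neither an energy nor a length nor a charge.

The step is drawn as `COC[N:4]=[N+:5]=[N-:6].c1coc([C:7]#[CH:1])c1>>COC[n:4]1[n:5][n:6][c:7](-c2ccco2)[cH:1]1`. As drawn, from left to right, this step is a 1,3-dipolar cycloaddition of an azide to an alkyne. Partner A is `COC[N:4]=[N+:5]=[N-:6]`, which bears N4, N5 and N6, and partner B is `[CH:1]#[C:7]c1ccco1`, which bears C1 and C7. Read from the drawing, N4 carries the methoxymethyl group, N6 is the terminal nitrogen of the chain, C1 is the alkyne carbon that bears hydrogen and C7 is the alkyne carbon that bears the furan ring. Two bonds form, N4-C1 and N6-C7, and these close a five-membered ring of three nitrogens and two carbons, with the furan ring left on C7. What the drawing leaves open is how long these bonds are at the transition state, how far they have come there and how high that point lies.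

The forecaster reasoned from the groups on the reacting atoms. The furan ring on C7 should delocalize charge or spin building on C7, so the forecaster inferred that N6-C7 would be the longer and less developed bond. The methoxymethyl group on N4 should do little electronically, and it should leave the approach to the terminal carbon C1 open. The forecaster concluded that N4-C1 would be the shorter and more advanced bond. For the barrier, the forecaster reasoned that bending the linear azide and the linear alkyne would be costly. It argued that bringing two molecules together would add an entropic penalty to the free energy. Conjugation with the furan ring was thought to lower the electronic barrier somewhat, and the forecaster judged that this relief would be limited. For the look of the transition state, the forecaster reasoned that both forming bonds would still be long compared with the final ring bonds. It assumed that the azide and the alkyne would already have bent substantially and that the reaction overall would be strongly exergonic. It concluded that the transition state should be central rather than early or late.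

The calculation locates a saddle point with a single imaginary frequency of 397i cm-1, and the path has a single stage. The optimised structure has N4-C1 at 2.15 Å at the transition state. The forecast of 2.15 Å for N4-C1 proved exactly right, which counts as a hit. The other new bond shows N6-C7 at 2.27 Å. The forecast of 2.35 Å for N6-C7 proved 0.08 Å too long, which counts as a hit. The ring bonds appear as N4-C1 at 1.36 Å at the product end of the path and N6-C7 at 1.37 Å.

Turning from lengths to bond orders, charges are IAO charges and bond orders are Wiberg bond orders in the IAO basis, at B3LYP-D3(BJ)/def2-SVP. The saddle point has N4-C1 with a bond order of 0.29 at the transition state and N6-C7 with a bond order of 0.26. Inside the two molecules the calculation shows N4-N5 with a bond order of 1.44, N5-N6 with a bond order of 2.17 and C1-C7 with a bond order of 2.45. In terms of progress, N4-C1 has covered 23% of the way to its product bond order, and N6-C7 has covered 20% of the way to its product bond order. On average the two forming bonds stand at 22% of their change in bond order. As for where the saddle point stands on the path, the blind forecast that the transition state would be central does not hold: the saddle point is early.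

In the motion across the saddle point, of the stretching of the two forming bonds in the imaginary mode, N4-C1 makes up 45%, and of the stretching of the two forming bonds in the imaginary mode, N6-C7 makes up 55%. Between the two molecules, partner A has given up 0.04 e of charge at the transition state, and partner B has taken up 0.04 e of charge at the transition state. Among the frontier orbitals, the gap from the HOMO of partner B to the LUMO of partner A at B3LYP-D3(BJ)/def2-SVP, 5.3 eV, is smaller than the gap from the HOMO of partner A to the LUMO of partner B at B3LYP-D3(BJ)/def2-SVP, 6.5 eV.

The energies can now be taken up. Unless something else is named, barriers are counted from the separated molecules and given in free energy (harmonic, 1 atm), in the gas phase, at ωB97M-V/def2-TZVP//B3LYP-D3(BJ)/def2-SVP. Across the whole step the calculation gives a reaction energy of -58.3 kcal/mol between the separate, relaxed molecules of the two sides, in free energy (harmonic, 1 atm) at ωB97M-V/def2-TZVP//B3LYP-D3(BJ)/def2-SVP in the gas phase. The climb to the saddle point can be split into the cost of deforming each partner and the interaction between them. The 16.5 kcal/mol of electronic energy to distort partner A, the 8.6 kcal/mol of electronic energy to distort partner B and the electronic interaction energy of -12.9 kcal/mol between them add up to the barrier of 12.2 kcal/mol in electronic energy above the separated molecules at B3LYP-D3(BJ)/def2-SVP in the gas phase. Free energy is the last quantity to settle. For the step as drawn, the calculation arrives at a 30.8 kcal/mol barrier above the separated molecules, in free energy (harmonic, 1 atm) at ωB97M-V/def2-TZVP//B3LYP-D3(BJ)/def2-SVP in the gas phase. The blind forecast of 29.0 kcal/mol for the barrier in free energy (harmonic, 1 atm) above the separated molecules at ωB97M-V/def2-TZVP//B3LYP-D3(BJ)/def2-SVP in the gas phase proved 1.8 kcal/mol too low, which counts as a hit.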